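`Fc1cc(F)cc([C:3]2=[CH:6][C@@H:2]3O[C@H:5]2[CH:1]=[CH:8]3)c1>>Fc1cc(F)cc([C:3]#[CH:6])c1.o1[cH:2][cH:8][cH:1][cH:5]1`

`O=[N+]([O-])c1ccc([C:3]2=[CH:6][C@@H:2]3O[C@H:5]2[CH:1]=[CH:8]3)cc1>>O=[N+]([O-])c1ccc([C:3]#[CH:6])cc1.o1[cH:2][cH:8][cH:1][cH:5]1`

Read from left to right, both reactions drawn here are of one class: each is a retro-Diels-Alder loss of an alkyne from a 7-oxanorbornadiene to a furan.

Both the 3,5-difluorophenyl member and the 4-nitrophenyl member start from one bridged skeleton: a six-membered carbon ring with a single oxygen atom spanning it. The oxygen links the two bridgehead carbons, C2 and C5, and each bridgehead carries a hydrogen. Two alkene bridges run between those bridgeheads, one through C8 and C1, the other through C6 and C3. C6 carries a hydrogen, and C3 carries an aryl ring.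

In both reactions two bonds break, C2-C6 and C5-C3, and no bond forms between atoms that were apart. The double bonds shift around the skeleton: C3-C6 rises to a triple bond, C2-C8 and C1-C5 each rise to a double bond, and C8-C1 drops to a single bond.

The one thing changed from member to member is the aryl ring on C3, and C3 is one end of the breaking C5-C3 bond. In the 3,5-difluorophenyl member that ring holds two fluorines, each meta to the ring carbon bonded to C3. In the 4-nitrophenyl member it holds one nitro group, para to that carbon. These substituents sit further off, out on the ring and away from the reacting atoms.

Two molecules leave each reaction. One is furan, built from the oxygen with C2, C8, C1 and C5. The other is a terminal alkyne made of C3 and C6, with the aryl ring still on C3.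

The geometries come from B3LYP-D3(BJ)/def2-SVP for both levels; gaps of 1.0 kcal/mol or less are left uncalled; the barriers are given in electronic energy, in the gas phase; for either member a barrier is the height above the reactant at its lowest located minimum.

At B3LYP-D3(BJ)/def2-SVP, the 3,5-difluorophenyl member has a barrier of 35.0 kcal/mol and the 4-nitrophenyl member one of 33.7 kcal/mol; the gap is 1.3 kcal/mol, and the lower barrier is the 4-nitrophenyl member's.

At ωB97M-V/def2-TZVP the calculation gives 41.5 kcal/mol for the 3,5-difluorophenyl member and 42.0 kcal/mol for the 4-nitrophenyl member, a gap of 0.5 kcal/mol: too close to call.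

From B3LYP-D3(BJ)/def2-SVP to ωB97M-V/def2-TZVP the 3,5-difluorophenyl member's barrier moves by +6.5 kcal/mol and the 4-nitrophenyl member's by +8.3 kcal/mol; the 4-nitrophenyl member's barrier less the 3,5-difluorophenyl member's makes a gap of -1.3 kcal/mol before the change and of +0.5 kcal/mol after, a move of 1.8 kcal/mol.

Among 202 counted pairs that 157 reactions of the class form, a gap moves by 0.4 kcal/mol in the median where a barrier moves by 5.6 kcal/mol (sizes alone), and by 0.9 kcal/mol or less in eight pairs of ten; among the 95 pairs with a called gap at B3LYP-D3(BJ)/def2-SVP the order is the same at ωB97M-V/def2-TZVP for 73, the other way round for none and too close to call for 22; the count takes in this pair too.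

When a further pair of the class is taken up, take the gap at B3LYP-D3(BJ)/def2-SVP as the estimate of the gap at ωB97M-V/def2-TZVP, usually to within 0.9 kcal/mol; a barrier by itself moves by 5.6 kcal/mol in the median, at least twice as far as a gap (0.4 kcal/mol); none of these numbers says how accurate either level is.

For this pair the gap's move is 1.8 kcal/mol: beyond the 0.9 kcal/mol that covers eight cases of ten; the pair's order, called at B3LYP-D3(BJ)/def2-SVP, comes too close to call at ωB97M-V/def2-TZVP.

How often such an estimate holds was counted on some computed cases of the class; for further cases it may hold less often.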